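My question: how high is the barrier for moving the silyl group of this ketone from carbon to oxygen, and how do the E-alkene and Z-alkene paths compare?

Let us begin with the drawing, `C[C:9](=[O:7])[C@H:4](C1OCCO1)[SiH:3](C)C>>C/[C:9]([O:7][SiH:3](C)C)=[CH:4]\C1OCCO1`. C4 carries a hydrogen, the dimethylsilyl group through Si3, and a dioxolane ring, which has five ring atoms, two of them oxygen. Right next to C4 stands the carbonyl carbon C9, which bears a methyl group and the oxygen O7.

At silicon, Si3-O7 forms and Si3-C4 breaks. In the same step C4-C9 rises to a double bond and C9-O7 drops to a single bond.

Both branches of the fork change these same bonds, and they go by the name of their alkene. The E-alkene path starts from `C[C:9](=[O:7])[C@H:4](C1OCCO1)[SiH:3](C)C` and gives `C/[C:9](=[CH:4]\C1OCCO1)[O:7][SiH:3](C)C`. The Z-alkene path starts from `C[C:9](=[O:7])[C@@H:4](C1OCCO1)[SiH:3](C)C` and gives `C/[C:9](=[CH:4]/C1OCCO1)[O:7][SiH:3](C)C`. These two reactants are mirror images at C4, but the hand drawn is arbitrary, and either enantiomer can take either path. In the E-alkene the dioxolane ring stands on the side of the methyl group, and in the Z-alkene it stands on the side of O7.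

What should one expect from these structures alone? The forecaster reasoned that mirror-image reactants would start level. It reasoned that the whole difference would then sit in the transition state. The forecaster pictured silicon sliding from the carbon corner to the oxygen corner. On the E-alkene path the dioxolane ring would end up beside the methyl group and away from the silicon. On the Z-alkene path it should sit on the oxygen side near a silicon still partly bonded to C4. The forecaster judged that pushing so wide a ring toward the silicon corner would cost more than placing it beside one methyl group. The forecaster expected that the E-alkene path would have the lower barrier. The forecaster thought that the penalty would be real but not severe because the silyl group would stand partly out of the alkene plane.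

For the energies, the level is ωB97M-V/def2-TZVP//B3LYP-D3(BJ)/def2-SVP in the gas phase and the energies are given in electronic energy, unless something else is named; a barrier is counted from the reactant at its lowest located minimum. The blind forecast that the E-alkene path would have the lower barrier holds: the barrier in electronic energy above the reactant at its lowest located minimum at ωB97M-V/def2-TZVP//B3LYP-D3(BJ)/def2-SVP in the gas phase on the E-alkene path, 29.1 kcal/mol, is lower than that on the Z-alkene path, 32.0 kcal/mol. As to the size of the gap, the blind forecast of 1.5 kcal/mol for the gap by which the E-alkene path would lie below the other, both barriers taken in electronic energy above the reactant at its lowest located minimum at ωB97M-V/def2-TZVP//B3LYP-D3(BJ)/def2-SVP in the gas phase, came out 1.4 kcal/mol too small, which counts as a hit.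

Now follow each path to its transition state. For any word on how far a bond has changed, the bond orders are of Wiberg's kind, in the IAO basis, at B3LYP-D3(BJ)/def2-SVP. On where the saddle points stand along the paths, the transition state is central in both paths. The E-alkene path comes to Si3-O7 at 1.96 Å and Si3-C4 at 2.27 Å at the E-alkene transition state. The Z-alkene path comes to Si3-O7 at 1.99 Å and Si3-C4 at 2.31 Å at the Z-alkene transition state, and there at the Z-alkene transition state, Si3-C4 and Si3-O7 are about equally far along.

Putting the two barriers side by side, the E-alkene path is favoured over the Z-alkene path, of the paths computed, and the barrier in electronic energy above the reactant at its lowest located minimum at ωB97M-V/def2-TZVP//B3LYP-D3(BJ)/def2-SVP in the gas phase of the E-alkene path lies 2.9 kcal/mol below that of the Z-alkene path.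

Next, set the two saddle points against each other. The two paths are about the same in the Si3-O7 distance, the mean share of their change in bond order that the two forming and breaking bonds have made and the synchronicity, all at the transition state. For the bond that silicon is leaving, Si3-C4 at the E-alkene transition state, 2.27 Å, is shorter than that bond at the Z-alkene transition state, 2.31 Å.

Turning to the level used for the geometries, the barrier in electronic energy above the reactant at its lowest located minimum at B3LYP-D3(BJ)/def2-SVP in the gas phase on the Z-alkene path, 34.7 kcal/mol, is higher than that on the E-alkene path, 31.5 kcal/mol.

Finally, from reactant to product, the reaction energy in electronic energy between the separate, relaxed molecules of the two sides at ωB97M-V/def2-TZVP//B3LYP-D3(BJ)/def2-SVP in the gas phase on the Z-alkene path, -7.9 kcal/mol, is lower than that on the E-alkene path, -5.6 kcal/mol.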